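Student: How high is the barrier when `C=C(N)/C(C)=C\C` closes to `CC1=C(N)CC1C`, and what does the transition state look like?

Tutor: Let me begin where a forecaster began who saw only the structures. The forecaster pictured a four-electron ring closure of a diene, with the two terminal carbons meeting while the pi system contracts. The forecaster reasoned that the closure should cost energy, since a small ring would be made from an open conjugated chain. It reasoned that the barrier would therefore hold the intrinsic cost of such a closure plus a share of that energy cost. The amino group was expected to stay conjugated with the surviving double bond, so the forecaster thought that it would shift the barrier only slightly. The methyl groups were expected to lift the open chain somewhat, and the forecaster concluded that the substituents should trim the barrier of the plain diene. For the new bond the forecaster guessed a length between the open contact and a single bond. The forecaster argued that a closure costing energy should place its transition state toward the product side.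

Now read the structures yourself. In `C/[CH:3]=[C:6](/C)[C:4](N)=[CH2:1]` the methylene carbon C1 and the methyl-bearing carbon C3 are the two ends of the diene. C4 carries the amino group and C6 a methyl group. The bond C3-C1 forms, so a ring of four atoms closes. C4-C1 drops to a single bond, C6-C3 drops to a single bond, and C4-C6 rises to a double bond. That gives `C[CH:3]1[CH2:1][C:4](N)=[C:6]1C`.

What does the calculation find along the way? According to it, the path runs in one stage. The saddle point has a single imaginary frequency of 602i cm-1. There the calculation gives C3-C1 at 2.20 Å at the transition state, and the ring ends with C3-C1 at 1.57 Å at the product end of the path.

A word on terms: by bond order is meant the Wiberg bond order in the IAO basis, by charge the IAO charge, at B3LYP-D3(BJ)/def2-SVP. The calculation gives a C3-C1 bond order of 0.56 at the transition state, and C3-C1 stands at 56% of its change in bond order. Around the ring it gives a C4-C1 bond order of 1.30, a C4-C6 bond order of 1.43 and a C6-C3 bond order of 1.34.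

Now your question on the height needs a convention: barriers are counted from the minimum at the reactant end of the path; unless something else is named they are given in electronic energy, in the gas phase, at ωB97M-V/def2-TZVP//B3LYP-D3(BJ)/def2-SVP. The calculation gives a barrier of 45.2 kcal/mol in electronic energy above the minimum at the reactant end of the path at ωB97M-V/def2-TZVP//B3LYP-D3(BJ)/def2-SVP in the gas phase. Across the whole step it gives a reaction energy of 3.5 kcal/mol in electronic energy between the minima at the two ends of the path at ωB97M-V/def2-TZVP//B3LYP-D3(BJ)/def2-SVP in the gas phase.

We can now go through the guesses one by one. On the length of the new bond, the blind forecast of 2.15 Å for C3-C1 at the transition state came out 0.05 Å too short, which counts as a hit. On the height of the climb, the blind forecast of 41.0 kcal/mol for the barrier in electronic energy above the minimum at the reactant end of the path at ωB97M-V/def2-TZVP//B3LYP-D3(BJ)/def2-SVP in the gas phase came out 4.2 kcal/mol too low. On where the saddle point lies along the path, the blind forecast that the transition state would be late does not hold: this is a central transition state.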